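The thought that comes on seeing `C=[C:4](/[N:7]=[N:5]/C)[C:2](N)=O>>C=[C:4]=[N:7][N:5](C)[C:2](N)=O` is of a group on the move. On the left, C2 carries the amide nitrogen and the carbonyl oxygen and is bonded to C4, which also bears a methylene end and N7. N7 is double-bonded to N5, and N5 carries a methyl group. On the right, C2 sits on N5. Reading the drawing bond by bond, C2-N5 forms and C2-C4 breaks, while C4-N7 rises to a double bond and N7-N5 drops to a single bond.

What can be said before any calculation? The forecaster thought that C2 would shift across the azo unit in a single cyclic reorganization. It reasoned that breaking a carbon-carbon sigma bond would be costly. The forecaster expected the cumulated product to be less stabilized than the conjugated reactant, so the step should be uphill. It reasoned that an uphill step would place the transition state late. The forecaster expected C2-C4 to be considerably stretched at that point, and it expected C2-N5 to be somewhat shorter. It reasoned that the carbonyl oxygen lone pairs and the in-plane orbitals on nitrogen would spare the shift the usual orbital penalty. The forecaster judged that this help should bring the barrier below that of a purely thermal shift from carbon to nitrogen, but that the barrier would stay out of the range of easy room-temperature processes. It expected the amide nitrogen on C2 to keep the barrier from being higher still.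

Each of those claims needs a number. At the transition state the reacting atoms form a ring of four atoms. How far has C2 travelled from C4 by then? The optimised structures have a C2-C4 distance of 1.53 Å at the reactant end of the path and a C2-C4 distance of 2.05 Å at the transition state. The forecast of 2.05 Å for C2-C4 came out exactly right, which counts as a hit. And the new contact? The end of the path has a C2-N5 distance of 1.42 Å at the product end of the path, and the saddle point carries a C2-N5 distance of 1.60 Å at the transition state. The forecast of 1.75 Å for C2-N5 came out 0.15 Å too long, which counts as a hit.

Distances alone leave open how much bonding has shifted, and that needs a measure of its own. Here bond orders are Wiberg bond orders in the IAO basis and charges are IAO charges, at B3LYP-D3(BJ)/def2-SVP. The saddle point shows C2-N5 with a bond order of 0.69 at the transition state and C2-C4 with a bond order of 0.42. Along the chain from C4 to N5 stand C4-N7 with a bond order of 1.21 and N7-N5 with a bond order of 1.63. What do these amount to as progress? C2-N5 has made 67% of its change in bond order, and C2-C4 has made 56% of its change in bond order. The two forming and breaking bonds have made 61% of their change in bond order on average, with a synchronicity of 0.92 at the transition state. The blind forecast that the transition state would be late holds: this is a late transition state.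

What happens to the charge at the two atoms that C2 leaves and joins? The calculation has 0.03 e on C4 at the reactant end of the path and -0.15 e on C4 at the transition state. At the other atom it has -0.14 e on N5 at the reactant end of the path and 0.07 e on N5 at the transition state.

That leaves the energies, and a convention has to come before them: unless something else is named, an energy here is an electronic energy at ωB97M-V/def2-TZVP on geometries from B3LYP-D3(BJ)/def2-SVP in the gas phase, and a barrier is counted from the minimum at the reactant end of the path. What separates the two ends of the path? Between them lies a reaction energy in electronic energy between the minima at the two ends of the path at ωB97M-V/def2-TZVP//B3LYP-D3(BJ)/def2-SVP in the gas phase that comes to 7.1 kcal/mol. And how high is the pass itself? The barrier in electronic energy above the minimum at the reactant end of the path in the gas phase, always with the saddle point and the minima on both sides as optimised at B3LYP-D3(BJ)/def2-SVP, comes to 62.9 kcal/mol at B3LYP-D3(BJ)/def2-SVP, 64.1 kcal/mol at M06-2X/def2-TZVP and 63.8 kcal/mol at ωB97M-V/def2-TZVP. The blind forecast of 40.0 kcal/mol for the barrier in electronic energy above the minimum at the reactant end of the path at ωB97M-V/def2-TZVP//B3LYP-D3(BJ)/def2-SVP in the gas phase came out 23.8 kcal/mol too low.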